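`C[C:7](=[S:3])[O:8][c:1]1cccc(-c2ccc(F)cc2)c1`

Four atoms make up the reacting part of this molecule: C1, O8, C7 and S3. C7 carries a methyl group, a double bond to S3 and a single bond to O8. O8 is also joined to C1, a carbon of a benzene ring. That ring bears one further substituent, meta to C1: a second benzene ring with a fluorine atom para to the link between the two rings. S3 has no bond to C1 in the starting structure. The reaction as drawn is `C[C:7](=[S:3])[O:8][c:1]1cccc(-c2ccc(F)cc2)c1>>C[C:7]([S:3][c:1]1cccc(-c2ccc(F)cc2)c1)=[O:8]`.

The step drawn here, read from left to right, is a 1,3 shift of an aryl group from oxygen to sulfur in O-aryl thiono compounds.

Comparing the two ends of the drawing, C1-S3 forms and C1-O8 breaks. O8-C7 rises to a double bond and C7-S3 drops to a single bond. C1 thus changes its partner from O8 to S3, while C7 keeps its methyl group and remains bonded to both O8 and S3. The fluorophenyl ring and the methyl group have no drawn bond that changes.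

How high does the saddle point between these two structures lie? How does that height depend on the kind of energy in which it is quoted? And where does the step end in relation to its start? One saddle point can carry several numbers, all of them correct, so each number has to be named with care.

For the opening figure, here the level is ωB97M-V/def2-TZVP//B3LYP-D3(BJ)/def2-SVP in the gas phase, energies are told in electronic energy and a barrier is measured from the reactant at its lowest located minimum, save where something else is named. The calculation places the saddle point at a 43.7 kcal/mol barrier in electronic energy above the reactant at its lowest located minimum at ωB97M-V/def2-TZVP//B3LYP-D3(BJ)/def2-SVP in the gas phase.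

The bare electronic energy is the start of a sequence, and the zero-point energy of the vibrations is its next member. The saddle point then stands at a 41.9 kcal/mol barrier in electronic energy with zero-point energy above the reactant at its lowest located minimum at ωB97M-V/def2-TZVP//B3LYP-D3(BJ)/def2-SVP in the gas phase.

The enthalpy of activation is the difference in enthalpy between the transition state and the reactant. Its computed value is a 41.9 kcal/mol barrier in enthalpy above the reactant at its lowest located minimum at ωB97M-V/def2-TZVP//B3LYP-D3(BJ)/def2-SVP in the gas phase.

Free energy comes next, with all vibrations treated harmonically. Here the step faces a 42.4 kcal/mol barrier in free energy (harmonic, 1 atm) above the reactant at its lowest located minimum at ωB97M-V/def2-TZVP//B3LYP-D3(BJ)/def2-SVP in the gas phase.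

The low modes are the next thing to change. Their treatment after Grimme leads to a 42.1 kcal/mol barrier in free energy (low modes after Grimme, 1 atm) above the reactant at its lowest located minimum at ωB97M-V/def2-TZVP//B3LYP-D3(BJ)/def2-SVP in the gas phase.

The standard state closes the sequence. For the harmonic treatment the calculation has a 42.4 kcal/mol barrier in free energy (harmonic, 1 M) above the reactant at its lowest located minimum at ωB97M-V/def2-TZVP//B3LYP-D3(BJ)/def2-SVP in the gas phase, and for the Grimme treatment it has a 42.1 kcal/mol barrier in free energy (low modes after Grimme, 1 M) above the reactant at its lowest located minimum at ωB97M-V/def2-TZVP//B3LYP-D3(BJ)/def2-SVP in the gas phase.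

There remains the question of where the step leads.

The step ends with a reaction energy that comes to -11.8 kcal/mol in electronic energy between the minima at the two ends of the path at ωB97M-V/def2-TZVP//B3LYP-D3(BJ)/def2-SVP in the gas phase.

Beside it stands a reaction energy that comes to -10.5 kcal/mol in electronic energy between the minima at the two ends of the path at B3LYP-D3(BJ)/def2-SVP in the gas phase.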